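`C/[C:6](O)=[N:2]/[C:3](O)=[CH:8]\C`

The bonds to make and break all lie among C6, N2, C3 and C8 in `C/[C:6](O)=[N:2]/[C:3](O)=[CH:8]\C>>C[C@@:6]1(O)[N:2]=[C:3](O)[C@H:8]1C`. In this step, as in every member of its class, a carbon-carbon bond forms, a carbon-nitrogen single bond becomes a double bond, a carbon-carbon double bond becomes a single bond and a carbon-nitrogen double bond becomes a single bond; the members are steps that start from one molecule, all from a public data set and recomputed here. For the class it counts which bonds change and which of them share an atom, nothing else in the molecule; no member has more than 10 non-hydrogen atoms. The starting material is one open chain of six atoms, with a nitrogen, N2, between the carbons C6 and C3, and each of those two carbons carries a hydroxyl group. C6 also carries a methyl group and is double-bonded to N2. C3 is single-bonded to N2 and double-bonded to C8, and C8 carries a methyl group and one hydrogen. The chain thus holds two double bonds, C6-N2 and C3-C8, joined through the N2-C3 single bond, and C6 and C8 stand at the two ends of that stretch. C6-C8 forms between those end carbons. C6-N2 drops to a single bond, C3-C8 drops to a single bond, and N2-C3 rises to a double bond. At the saddle point the reacting atoms form a ring of four atoms. The product is a four-membered ring of one nitrogen and three carbons, with N2-C3 as its one double bond. C6 is now a saturated ring carbon bearing methyl and hydroxyl, C8 a saturated ring carbon bearing methyl and hydrogen, and both are stereocentres as drawn. C3 bears its hydroxyl on the ring double bond, and N2 bears no group at all. Electronic energies in the gas phase, barriers from the minimum at the reactant end of the path; both levels on geometries from B3LYP-D3(BJ)/def2-SVP. The barrier of this step: 46.9 kcal/mol at M06-2X/def2-TZVP; 44.8 kcal/mol at ωB97M-V/def2-TZVP; the move, -2.1 kcal/mol. The class's own record, 289 steps computed alike: a median move of -2.1 kcal/mol, eight of ten from -2.8 kcal/mol to -1.5 kcal/mol: this step lies inside that span. For a next step computed alike expect the barrier at ωB97M-V/def2-TZVP within 0.7 kcal/mol of its barrier at M06-2X/def2-TZVP plus the class's median: the sum lay that near in eight of ten or more of the steps counted. Taken as it is, this step's barrier at M06-2X/def2-TZVP misses the one at ωB97M-V/def2-TZVP by 2.1 kcal/mol; adding the median gives 44.8 kcal/mol and leaves 0.0 kcal/mol: within the allowance. This step is one of the 289 steps counted.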